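`[CH:7]#[CH:1].c1ccc(O[BH:4]Oc2ccccc2)cc1`

The bonds C7-B4, C1-H4 and B4-H4 are the ones at stake in `[CH:7]#[CH:1].c1ccc(O[BH:4]Oc2ccccc2)cc1>>c1ccc(O[B:4](Oc2ccccc2)[CH:7]=[CH2:1])cc1`. The step drawn here, read from left to right, is a hydroboration of an alkyne by a free monomeric borane, boron and hydrogen adding to one side over four centres. The left side holds two molecules. One is ethyne, `[CH:7]#[CH:1]`, whose two carbons, C7 and C1, are joined by a triple bond and each carry one hydrogen. The other is diphenoxyborane, `[BH:4](Oc1ccccc1)Oc1ccccc1`, whose boron atom B4 carries H4 and two phenoxy groups, each attached through its oxygen. No atom in either molecule bears a formal charge. The right side holds a single molecule, `[CH2:1]=[CH:7][B:4](Oc1ccccc1)Oc1ccccc1`, the diphenyl ester of ethenylboronic acid, with an ethenyl group on B4. Two bonds form, C7-B4 and C1-H4, and one breaks, B4-H4. C7-C1, a triple bond in ethyne, is a double bond in the product. B4 has three bonds on each side of the step, with C7 in the product where H4 stands in the borane. C7 bears B4 and the hydrogen it has in ethyne. C1 is a methylene end, bearing the former H4 and the hydrogen it has in ethyne. The two carbons of ethyne are alike as drawn, so exchanging the labels C7 and C1 gives the same product. With two hydrogens on C1, the drawn ethenyl group has no cis and trans forms. In this class two molecules become one; both reaction energies are taken between the separate, relaxed molecules of the two sides, the reactant side's energy being taken off the product side's; everything here is at B3LYP-D3(BJ)/def2-SVP in the gas phase, the geometries and harmonic frequencies too; 298.15 K, every species an ideal gas at 1 atm. In electronic energy the reaction energy is -55.0 kcal/mol, in free energy -41.4 kcal/mol: this step's correction comes to +13.6 kcal/mol. The entropy term alone comes to +10.2 kcal/mol: the product is one molecule where two moved and turned freely, and that motion is now vibration; beside the entropy term stands +3.4 kcal/mol of zero-point energy and thermal enthalpy. Over all 22,021 computed steps in which two molecules become one, whatever their class, none larger than 28 non-hydrogen atoms, the median correction is +18.1 kcal/mol, four in five from +16.1 kcal/mol to +19.7 kcal/mol; for a step whose class is not counted, that gives: electronic reaction energy plus 18.1 kcal/mol, margin 2.0 kcal/mol. That margin comes from the classes counted, most of them cycloadditions, and does not hold for every class: many steps that join two molecules add only about 15 kcal/mol. +15.4 kcal/mol is the median correction of 104 counted steps of this one class; four in five of them lie from +13.8 kcal/mol to +16.6 kcal/mol; this step lies under that range. To estimate the reaction energy in free energy of a further step of this class, add 15.4 kcal/mol to its electronic reaction energy and allow 1.6 kcal/mol, that range's farthest reach from its median; the margins told here describe the correction's spread, not the reaction energy's accuracy. The coarser rule, worked on this step, gives -36.9 kcal/mol where the calculation has -41.4 kcal/mol: 4.5 kcal/mol apart, outside the coarser rule's margin of 2.0 kcal/mol. The class's rule yields -55.0 kcal/mol plus 15.4 kcal/mol, that is -39.6 kcal/mol, and leaves 1.8 kcal/mol to the computed -41.4 kcal/mol: outside the class's margin of 1.6 kcal/mol; of the two the class's rule lands nearer.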